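As drawn, the reaction `COC(=O)[C:1]1=[C:9](C=O)[CH2:3][C:5](=O)[O:4][CH2:7]1>>COC(=O)[C:1]([C:9](C=O)=[CH2:3])=[CH2:7].O=[C:5]=[O:4]` carries a methyl ester group on C1 and a formyl group on C9, the two carbons of the ring double bond. As drawn, from left to right, this step is a retro-hetero-Diels-Alder loss of carbon dioxide from a 3,6-dihydro-2-pyranone to a diene. The reactant `COC(=O)[C:1]1=[C:9](C=O)[CH2:3][C:5](=O)[O:4][CH2:7]1` is a six-membered ring of five carbons and one oxygen, O4. C3 is a methylene carbon between C9 and the carbonyl carbon C5, and C7 is a methylene carbon between C1 and O4. C5 bears an oxygen outside the ring, joined by a double bond, and a single bond to O4. Two bonds break, C3-C5 and C7-O4. The fragment made of C5, O4 and the carbonyl oxygen is carbon dioxide, `O=[C:5]=[O:4]`. In it, O4-C5 rises to a double bond. The four carbons C3, C9, C1 and C7 make up the chain of the diene `[CH2:3]=[C:9](C=O)[C:1](=[CH2:7])C(=O)OC`, with C3 and C7 as its methylene ends. There, C3-C9 and C1-C7 each rise to a double bond, and C9-C1 drops to a single bond. The level is B3LYP-D3(BJ)/def2-SVP throughout, and the kind of energy is electronic; a solvent model enters by single points alone, on the geometries optimised in the gas phase; a barrier is counted from the reactant at its lowest located minimum. In the gas phase this step's barrier is 43.7 kcal/mol; in a conductor-like polarizable continuum model of toluene it is 43.8 kcal/mol: the change of medium shifts the barrier by +0.1 kcal/mol. Across the 493 steps counted in this class, the barrier shifts by a median of -1.2 kcal/mol, in eight of ten steps by -2.2 kcal/mol to -0.4 kcal/mol; this step is one of the counted; it lies above that span. Turning to a further step of this class, its barrier in the gas phase less 1.2 kcal/mol stands for the one in the conductor-like model of toluene, plus or minus 1.0 kcal/mol, the farthest that the span runs from its median; the margin tells how well the one medium's barrier can stand in for the other's, nothing on the continuum model's accuracy; the margin of this class is larger than half of its median shift (1.0 kcal/mol against 1.2 kcal/mol): in eight of ten counted steps the barrier shifts the same way, by -2.2 kcal/mol at one end and -0.4 kcal/mol at the other. Worked through for this step, 43.7 kcal/mol less 1.2 kcal/mol equals 42.5 kcal/mol; computed in the conductor-like model of toluene, the barrier is 43.8 kcal/mol, and that leaves 1.3 kcal/mol, outside the margin; with nothing taken off the gap would be 0.1 kcal/mol: on this step the rule does worse than leaving the barrier as it is.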